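What is the barrier of the following step, and how far does its number depend on the level of theory: `C[N+:9](=[CH2:5])[N-:6]C(=O)C(F)(F)F.C/[CH:4]=[CH:1]\OC(F)(F)F>>C[N:9]1[CH2:5][C@@H:1](OC(F)(F)F)[C@@H:4](C)[N:6]1C(=O)C(F)(F)F`?

The structures come first. C5 is a methylene end bonded to N9, and N9 carries a methyl group and the formal positive charge. N6, bonded to N9, carries the formal negative charge and a trifluoroacetyl group. On the alkene, C1 bears the trifluoromethoxy group and C4 bears a methyl group. Two bonds must form, C5-C1 and N6-C4. C5-N9 and C1-C4 each drop to a single bond. The product `C[C@@H]1[C@H](OC(F)(F)F)CN(C)N1C(=O)C(F)(F)F` contains a five-membered ring.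

The step drawn here, read from left to right, is a 1,3-dipolar cycloaddition of an azomethine imine to an alkene.

What height might this climb have, judged from the structures alone? The forecaster reasoned that the trifluoromethyl group would blunt the donation of the oxygen into C1. The forecaster judged that the alkene would be modestly activated toward the dipole. It expected the methyl group on C4 and the acyl group on N6 to raise the barrier. The forecaster reasoned that two pi bonds would become two sigma bonds. It expected that gain to be tempered by the loss of the dipole's delocalization.

Numbers need a convention before they mean anything. What follows is electronic energy at ωB97M-V/def2-TZVP on geometries from B3LYP-D3(BJ)/def2-SVP in the gas phase, with each barrier counted from the complex of the two partners, wherever nothing else is named. For this saddle point the calculation gives a 16.0 kcal/mol barrier at ωB97M-V/def2-TZVP//B3LYP-D3(BJ)/def2-SVP in the gas phase, in electronic energy, above the complex of the two partners. The blind forecast of 15.5 kcal/mol for the barrier in electronic energy above the complex of the two partners at ωB97M-V/def2-TZVP//B3LYP-D3(BJ)/def2-SVP in the gas phase came out 0.5 kcal/mol too low, which counts as a hit.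

How high does the same saddle point stand at the other levels? Level after level on the same structures (the saddle point and the minima on both sides, from B3LYP-D3(BJ)/def2-SVP), the barrier in electronic energy above the complex of the two partners in the gas phase reads 11.5 kcal/mol at B3LYP-D3(BJ)/def2-SVP, 14.8 kcal/mol at B3LYP-D3(BJ)/def2-TZVP, 13.6 kcal/mol at M06-2X/6-31G(d) and 16.0 kcal/mol at ωB97M-V/def2-TZVP. Taking the geometry's own level as the reference, set against B3LYP-D3(BJ)/def2-SVP, B3LYP-D3(BJ)/def2-TZVP//B3LYP-D3(BJ)/def2-SVP raises the barrier, counted from the complex of the two partners, by 3.3 kcal/mol; both barriers are in electronic energy in the gas phase. The second comparison runs the same way: set against B3LYP-D3(BJ)/def2-SVP, M06-2X/6-31G(d)//B3LYP-D3(BJ)/def2-SVP raises the barrier, counted from the complex of the two partners, by 2.1 kcal/mol; both barriers are in electronic energy in the gas phase.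

Where does the step lead? The step has a reaction energy of -33.6 kcal/mol at B3LYP-D3(BJ)/def2-SVP in the gas phase, in electronic energy, between the minima at the two ends of the path. It also has a reaction energy of -37.0 kcal/mol at ωB97M-V/def2-TZVP//B3LYP-D3(BJ)/def2-SVP in the gas phase, in electronic energy, between the minima at the two ends of the path. The blind forecast of -31.0 kcal/mol for the reaction energy in electronic energy between the minima at the two ends of the path at ωB97M-V/def2-TZVP//B3LYP-D3(BJ)/def2-SVP in the gas phase came out 6.0 kcal/mol too high.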